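How much does the barrier of this step depend on the level of theory, for `CO[c:4]1o[cH:6][cH:2][cH:3]1.CCC(=O)/[CH:1]=[CH:5]\C>>CCC(=O)[C@@H:1]1[C@:4]2(OC)O[C@@H:6]([CH:2]=[CH:3]2)[C@@H:5]1C`?

Let us begin with the bonds. C4-C1 forms and C6-C5 forms, and these are the two new bonds in the drawing. No bond breaks outright, yet the drawn bonding has to be rewritten. C1-C5 drops to a single bond. In the five-membered ring of the first molecule, C4-C3 drops to a single bond, C2-C6 drops to a single bond, and C3-C2 rises to a double bond. The ring oxygen stays bonded to C4 and C6. The methoxy group stays on C4, the propanoyl group on C1 and the methyl group on C5.

As drawn, from left to right, this step is a Diels-Alder reaction.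

At the saddle point the reacting atoms form a ring of six atoms. The calculation has this saddle point exo, with propanoyl as the reference group, and s-cis at the carbonyl group on C1.

The saddle point and the minima on both sides were optimised at B3LYP-D3(BJ)/def2-SVP, and every other level is a single point on those structures. Two questions stay open. How high is the barrier at each level? And how far does each number stand from the one at the geometry's own level?

Here the level is B3LYP-D3(BJ)/def2-SVP in the gas phase, energies are told in electronic energy and a barrier is measured from the separated molecules, save where something else is named. The step has a barrier that comes to 10.9 kcal/mol above the separated molecules, in electronic energy at B3LYP-D3(BJ)/def2-SVP in the gas phase. A single point on the same structures gives a barrier that comes to 20.8 kcal/mol above the separated molecules, in electronic energy at B3LYP/6-31G(d)//B3LYP-D3(BJ)/def2-SVP in the gas phase. Another single point on them gives a barrier that comes to 11.8 kcal/mol above the separated molecules, in electronic energy at PBE0-D3(BJ)/def2-TZVP//B3LYP-D3(BJ)/def2-SVP in the gas phase.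

Now take the two ends of the step, the separate reactants and the product. The optimised minima give a reaction energy of -9.9 kcal/mol between the separate, relaxed molecules of the two sides, in electronic energy at B3LYP-D3(BJ)/def2-SVP in the gas phase. A single point on those minima gives a reaction energy of -0.7 kcal/mol between the separate, relaxed molecules of the two sides, in electronic energy at B3LYP/6-31G(d)//B3LYP-D3(BJ)/def2-SVP in the gas phase. The remaining level gives a reaction energy of -14.1 kcal/mol between the separate, relaxed molecules of the two sides, in electronic energy at PBE0-D3(BJ)/def2-TZVP//B3LYP-D3(BJ)/def2-SVP in the gas phase.

That leaves the second question, taken in the same order of levels. How far does each barrier stand from the one at the geometry's own level? In electronic energy in the gas phase, the change from B3LYP-D3(BJ)/def2-SVP to B3LYP/6-31G(d)//B3LYP-D3(BJ)/def2-SVP raises the barrier, counted from the separated molecules, by 9.9 kcal/mol. Then, in electronic energy in the gas phase, the change from B3LYP-D3(BJ)/def2-SVP to PBE0-D3(BJ)/def2-TZVP//B3LYP-D3(BJ)/def2-SVP moves the barrier, counted from the separated molecules, by 0.9 kcal/mol: the two values count as about the same.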